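`O=C1CC[N+:5](=[CH2:1])[N-:2]1.C1CC1[N:9]=[CH2:7]`

Two bonds have to be made, C1-N9 and N2-C7, and the claim on trial is the whole reaction as drawn: `O=C1CC[N+:5](=[CH2:1])[N-:2]1.C1CC1[N:9]=[CH2:7]>>O=C1CC[N:5]2[CH2:1][N:9](C3CC3)[CH2:7][N:2]12`. As drawn, from left to right, this step is a 1,3-dipolar cycloaddition of an azomethine imine to an imine. Take the drawing at its word and nothing more. In the cyclic molecule, a five-membered ring carries a carbonyl group. C1 is the methylene carbon attached to N5 outside that ring. N5 bears the positive formal charge, N2 bears the negative one, and the two nitrogens are bonded to each other. In the imine, N9 bears the cyclopropyl group and C7 is the methylene end. Each new bond joins a carbon of one molecule to a nitrogen of the other. No bond is drawn as breaking outright, yet two drawn double bonds are spent: C1-N5 drops to a single bond, and N9-C7 drops to a single bond. The product as drawn keeps every atom of both molecules, bears no formal charges and holds two five-membered rings that share a nitrogen-nitrogen bond.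

Terms come before any number is believed: the level is B3LYP-D3(BJ)/def2-SVP in the gas phase and the energies are given in electronic energy, unless something else is named; a barrier is counted from the complex of the two partners. Likewise, the charges are IAO charges and the bond orders are of Wiberg's kind, in the IAO basis.

Where does the exo transition state lie? The transition state lies at 54% of the stretch of the path in which the bonds change. How far apart do C1 and N9 stand there, and N2 and C7? At 54% of the stretch of the path in which the bonds change the electronic energy at B3LYP-D3(BJ)/def2-SVP in the gas phase is 16.5 kcal/mol above the complex of the two partners, with C1-N9 at 1.97 Å (bond order 0.47), N2-C7 at 2.13 Å (0.36). How high is that barrier at each of the two levels? The calculation gives a barrier in electronic energy above the complex of the two partners at B3LYP-D3(BJ)/def2-SVP in the gas phase that comes to 16.5 kcal/mol, and right beside it stands a barrier in electronic energy above the complex of the two partners at ωB97M-V/def2-TZVP//B3LYP-D3(BJ)/def2-SVP in the gas phase that comes to 17.3 kcal/mol. How far have the bond changes come by then? Judged by how far the bond changes have come at the transition state, 42% on average (under 40% early, over 60% late), the transition state is central; the per cent of the stretch says where it lies on the way, which is another measure. Along the path the bonds change in one stage.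

Now stay with the two new bonds and trust only the numbers. What lengths and bond orders do C1-N9 and N2-C7 have where the stretch ends? At 100% of the stretch of the path in which the bonds change the electronic energy at B3LYP-D3(BJ)/def2-SVP in the gas phase is 10.0 kcal/mol below the complex of the two partners, with C1-N9 at 1.50 Å (bond order 0.95), N2-C7 at 1.53 Å (0.91). At 100% of that stretch the path is not yet at its end: the energy there lies 10.6 kcal/mol above the minimum at the product end of the path. The whole step has a -20.6 kcal/mol reaction energy in electronic energy between the minima at the two ends of the path at B3LYP-D3(BJ)/def2-SVP in the gas phase.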